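What the forecaster could see was the pair of drawn structures, the list of bonds that change, and the fact that the boat arrangement was the one in question. What it could not see was any number from the calculation. The starting material is `CO/[CH:8]=[CH:4]\[CH2:3][O:9][CH:2]=[CH2:5]` and the product is `CO[C@H:8]([CH2:5][CH:2]=[O:9])[CH:4]=[CH2:3]`. Reading the two side by side, C5-C8 forms and O9-C3 breaks. C2-O9 rises to a double bond and ends as the aldehyde group, and C3-C4 rises to a double bond and ends as the terminal vinyl group. C5-C2 drops to a single bond, and C4-C8 drops to a single bond. The methoxy group stands on C8, the carbon that becomes the new stereocentre. The reacting atoms C8, C4, C3, O9, C2 and C5 form a ring of six atoms at the transition state, and its shape is a boat.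

From these structures the forecaster reasoned toward a barrier in steps. It reasoned that a chair would usually be the easier arrangement, and that the boat should cost something extra through eclipsing around the ring and the approach of the methoxy group to the vinyl ether part. The forecaster thought that the methoxy group on C8 could steady some positive character as the carbon-oxygen bond loosens. That effect was expected to take a little off the barrier again. The forecaster concluded that the boat penalty and this help should be weighed against each other to arrive at its figure.

The same argument fed the geometry. The forecaster argued that help from the methoxy group would make the bond changes somewhat dissociative, so that the new carbon-carbon contact should still be long and the carbon-oxygen bond should be stretched. With both changes expected to be partly done, the forecaster judged that the transition state would be central.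

Now to the optimised saddle point, starting with the new carbon-carbon contact. The structure has a C5-C8 distance of 2.51 Å at the transition state, against a C5-C8 distance of 1.55 Å at the product end of the path. The blind forecast of 2.30 Å for C5-C8 at the transition state came out 0.21 Å too short. The next bond to look at is the carbon-oxygen bond that has to go. It starts from an O9-C3 distance of 1.43 Å at the reactant end of the path, and the saddle point shows an O9-C3 distance of 2.10 Å at the transition state. On this length, the forecast of 1.95 Å for O9-C3 came out 0.15 Å too short, which counts as a hit.

Lengths alone do not tell how far each bond has come, and for that a convention is needed: by bond order is meant the Wiberg bond order in the IAO basis, by charge the IAO charge, at B3LYP-D3(BJ)/def2-SVP. On that count, C5-C8 stands at 26% of its change in bond order at the transition state, while O9-C3 stands at 68% of its change in bond order. In the calculation, on average the two forming and breaking bonds stand at 47% of their change in bond order. Where the saddle point lies on the path is the question these shares lead to: the blind forecast that the transition state would be central holds: the transition state is central.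

That leaves the height of the climb. A word on bookkeeping: barriers are counted from the reactant at its lowest located minimum; unless something else is named they are given in electronic energy, in the gas phase, at ωB97X-D/def2-SVP//B3LYP-D3(BJ)/def2-SVP. For this boat-shaped saddle point the calculation gives a barrier of 38.8 kcal/mol in electronic energy above the reactant at its lowest located minimum at ωB97X-D/def2-SVP//B3LYP-D3(BJ)/def2-SVP in the gas phase. The blind forecast of 32.0 kcal/mol for the barrier in electronic energy above the reactant at its lowest located minimum at ωB97X-D/def2-SVP//B3LYP-D3(BJ)/def2-SVP in the gas phase came out 6.8 kcal/mol too low.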